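What do the drawn structures show before any energy is asked for? The diene `Br/[CH:9]=[CH:8]/[CH:1]=[CH2:5]` carries a bromine atom on C9, at one terminus of its four-carbon chain; the opposite terminus, C5, is a plain methylene end. The alkene `O=C(C(F)(F)F)[CH:4]=[CH2:6]` has C4 bonded to a carbonyl carbon that in turn holds a trifluoromethyl group, while C6 is again a methylene end. In the product `O=C(C(F)(F)F)[C@@H:4]1[C@H:9](Br)[CH:8]=[CH:1][CH2:5][CH2:6]1` C5-C6 is a new bond and C9-C4 is a new bond, so bromine and the acyl group sit on neighbouring ring carbons. C1-C8 rises to a double bond. C5-C1, C8-C9 and C6-C4 each drop to a single bond.

At the saddle point the reacting atoms form a ring of six atoms, in the endo arrangement, with the diene s-cis. How high does this point lie, and counted from where? A convention has to be fixed here: barriers are counted from the separated molecules; unless something else is named they are given in electronic energy, in the gas phase, at B3LYP-D3(BJ)/def2-SVP. The optimised structures of that level yield a barrier in electronic energy above the separated molecules at B3LYP-D3(BJ)/def2-SVP in the gas phase that comes to 4.9 kcal/mol. Across the whole step the calculation finds a -47.7 kcal/mol reaction energy in electronic energy between the separate, relaxed molecules of the two sides at B3LYP-D3(BJ)/def2-SVP in the gas phase.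

Is that the only number a sceptic has to know for this barrier? Which number appears at a level with a related name? The answer is a barrier in electronic energy above the separated molecules at B3LYP/6-31G(d)//B3LYP-D3(BJ)/def2-SVP in the gas phase that comes to 15.5 kcal/mol. As for the shift, in electronic energy in the gas phase, the change from B3LYP-D3(BJ)/def2-SVP to B3LYP/6-31G(d)//B3LYP-D3(BJ)/def2-SVP raises the barrier, counted from the separated molecules, by 10.6 kcal/mol. What does the reaction energy become there? It is a -37.8 kcal/mol reaction energy in electronic energy between the separate, relaxed molecules of the two sides at B3LYP/6-31G(d)//B3LYP-D3(BJ)/def2-SVP in the gas phase.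

Next in line is a level that keeps this second basis set, and it gives a barrier in electronic energy above the separated molecules at M06-2X/6-31G(d)//B3LYP-D3(BJ)/def2-SVP in the gas phase that comes to 8.3 kcal/mol. Set against the geometry's own level, in electronic energy in the gas phase, the change from B3LYP-D3(BJ)/def2-SVP to M06-2X/6-31G(d)//B3LYP-D3(BJ)/def2-SVP raises the barrier, counted from the separated molecules, by 3.4 kcal/mol.

What of a level that shares the basis set of the geometry? Here the result is a barrier in electronic energy above the separated molecules at ωB97X-D/def2-SVP//B3LYP-D3(BJ)/def2-SVP in the gas phase that comes to 9.7 kcal/mol, and in electronic energy in the gas phase, the change from B3LYP-D3(BJ)/def2-SVP to ωB97X-D/def2-SVP//B3LYP-D3(BJ)/def2-SVP raises the barrier, counted from the separated molecules, by 4.8 kcal/mol.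

One level remains, with a basis set of its own. It returns a barrier in electronic energy above the separated molecules at PBE0-D3(BJ)/def2-TZVP//B3LYP-D3(BJ)/def2-SVP in the gas phase that comes to 6.8 kcal/mol. For this final entry, in electronic energy in the gas phase, the change from B3LYP-D3(BJ)/def2-SVP to PBE0-D3(BJ)/def2-TZVP//B3LYP-D3(BJ)/def2-SVP raises the barrier, counted from the separated molecules, by 1.9 kcal/mol.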